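Both reactants, `O=[S:5]1(=O)[CH2:2][CH:1]=[CH:6][C@H:9]1c1ccc(Br)cc1` and `O=[S:5]1(=O)[CH2:2][CH:1]=[CH:6][C@@H:9]1Br`, are five-membered rings holding a sulfonyl group and one carbon-carbon double bond. Going round the ring: S5 is bonded to C2, a methylene carbon; C2 to C1; C1 is double-bonded to C6; C6 to C9; and C9 closes back to S5. C9 carries one hydrogen and the group that varies. In the 4-bromophenyl member a carbon of the aryl ring sits on C9, with the bromine at the opposite end of that ring. In the bromo member the bromine sits on C9 itself. The change stands directly on an atom that loses a bond. C2-S5 and C9-S5 both break, sulfur dioxide leaves, and an open diene remains, `C=C/C=C/c1ccc(Br)cc1` or `C=C/C=C/Br`.

The forecaster reasoned that a 4-bromophenyl group on C9 would line up with the pi system developing at the transition state and spread electron density over its ring. It reasoned that the saturated C9 of the reactant would have none of this help, and that the barrier would come down as a result. The forecaster judged that bromine on C9 would be a much poorer partner for that pi system, with only weak lone-pair overlap. The forecaster concluded that the 4-bromophenyl member would have the lower barrier. It also guessed the size of the gap between the two.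

Energies now: barriers are counted from the reactant at its lowest located minimum; unless something else is named they are given in electronic energy, in the gas phase, at ωB97M-V/def2-TZVP//B3LYP-D3(BJ)/def2-SVP. The blind forecast that the 4-bromophenyl member would have the lower barrier holds: the barrier in electronic energy above the reactant at its lowest located minimum at ωB97M-V/def2-TZVP//B3LYP-D3(BJ)/def2-SVP in the gas phase for the 4-bromophenyl member, 29.4 kcal/mol, is lower than that for the bromo member, 31.4 kcal/mol. On the size of the gap, the blind forecast of 3.0 kcal/mol for the gap by which the 4-bromophenyl member would lie below the other, both barriers taken in electronic energy above the reactant at its lowest located minimum at ωB97M-V/def2-TZVP//B3LYP-D3(BJ)/def2-SVP in the gas phase, came out 1.0 kcal/mol too large, which counts as a hit. Now the pair itself: the barrier in electronic energy above the reactant at its lowest located minimum at ωB97M-V/def2-TZVP//B3LYP-D3(BJ)/def2-SVP in the gas phase of the bromo member lies 2.0 kcal/mol above that of the 4-bromophenyl member.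

On to the transition states, with one convention noted: by bond order is meant the Wiberg bond order in the IAO basis, by charge the IAO charge, at B3LYP-D3(BJ)/def2-SVP. What sits on C9, the atom carrying the group? There, the charge on C9 at the transition state of the 4-bromophenyl member, -0.16 e, is more positive than that at the transition state of the bromo member, -0.25 e. And at the sulfur that leaves? The calculation has S5 with a charge of 1.52 e at the transition state of the 4-bromophenyl member, beside S5 with a charge of 1.54 e at the transition state of the bromo member.

Next, the two bonds to sulfur, C2-S5 and C9-S5: the two members are about the same in the mean share of their change in bond order that the two breaking bonds have made, the charge on C2 and the synchronicity, all at the transition state. For the place on the path, the transition state is central in both members.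

Where does the step end? Here, the reaction energy in electronic energy between the separate, relaxed molecules of the two sides at ωB97M-V/def2-TZVP//B3LYP-D3(BJ)/def2-SVP in the gas phase for the 4-bromophenyl member, 13.6 kcal/mol, and that for the bromo member, 13.0 kcal/mol, are about the same.

One last check, on the method used for the geometries: the barrier in electronic energy above the reactant at its lowest located minimum at B3LYP-D3(BJ)/def2-SVP in the gas phase for the bromo member, 18.0 kcal/mol, is higher than that for the 4-bromophenyl member, 15.7 kcal/mol.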